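`CC[C:6](C)=[N+:1]=[N-:8].CC(=O)OCC[C:2]#[CH:9]>>CC[C@@:6]1(C)[N:1]=[N:8][C:2](CCOC(C)=O)=[CH:9]1`

`CC[C:6](C)=[N+:1]=[N-:8].COC(=O)CC[C:2]#[CH:9]>>CC[C@@:6]1(C)[N:1]=[N:8][C:2](CCC(=O)OC)=[CH:9]1`

The two reactions shown share their class: either one, taken from left to right as drawn, is a 1,3-dipolar cycloaddition of a diazo compound to an alkyne.

The single change between the two structures lies in one group of the alkyne: the acetoxymethyl member carries an acetoxymethyl group, whose methylene is bonded to the ester oxygen, and the (methoxycarbonyl)methyl member carries a (methoxycarbonyl)methyl group, whose methylene is bonded to the ester carbonyl carbon. The left-hand side of each reaction holds two molecules. One is the diazo compound, identical in both members: C6 bears a methyl and an ethyl group and is doubly bonded to N1, which carries a positive formal charge, and N1 is bonded to the terminal N8, which carries a negative one. The other is a terminal alkyne with the triple bond C9-C2, and C9 bears a hydrogen. The right-hand side holds one molecule, a five-membered ring of C6, N1, N8, C2 and C9, free of formal charges. Two bonds are new there: C6-C9 and N8-C2. C6-N1 drops to a single bond, and C9-C2 is a double bond in the ring. The changed group is attached to a methylene that is bonded to C2, the alkyne carbon on the left-hand side and a ring carbon on the right-hand side: on each side, it lies beyond the atom next to C2.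

The four reaction energies are electronic energies, computed for the gas phase; a difference of 1.0 kcal/mol or less is too close to call; above that, the lower reaction energy is the more negative or less positive one; at neither level is a structure relaxed again: reactants and products stand as optimised at B3LYP-D3(BJ)/def2-SVP; right-hand side less left-hand side, taken between the separate, relaxed molecules of the two sides: that is either member's reaction energy. The reaction energies at M06-2X/def2-TZVP are -55.9 kcal/mol (the acetoxymethyl member) and -54.6 kcal/mol (the (methoxycarbonyl)methyl member): a difference of 1.3 kcal/mol, and the acetoxymethyl member lies lower. For the reaction energy at ωB97M-V/def2-TZVP the calculation returns -61.6 kcal/mol for the acetoxymethyl member and -60.4 kcal/mol for the (methoxycarbonyl)methyl member: a difference of 1.2 kcal/mol, and the acetoxymethyl member lies lower. The difference, the (methoxycarbonyl)methyl member's reaction energy less the acetoxymethyl member's, is itself a reaction energy: that of a formal exchange, the (methoxycarbonyl)methyl member's reaction run forwards and the acetoxymethyl member's run backwards. The step from M06-2X/def2-TZVP to ωB97M-V/def2-TZVP changes the reaction energy of the acetoxymethyl member by -5.7 kcal/mol and that of the (methoxycarbonyl)methyl member by -5.8 kcal/mol: the difference goes from +1.3 kcal/mol to +1.2 kcal/mol, a change of 0.1 kcal/mol. For 566 counted pairs from 491 reactions of the class, this change of level shifts a reaction energy by 5.2 kcal/mol and the difference within a pair by 0.4 kcal/mol, median sizes; in eight pairs out of ten the difference changes by at most 0.7 kcal/mol; ranking is possible at M06-2X/def2-TZVP for 446 pairs: at ωB97M-V/def2-TZVP the ranking comes out the same in 436, opposite in none, too close to call in 10; this pair was itself counted for the class. On a further pair from this class, carry the difference at M06-2X/def2-TZVP over unchanged; eight times out of ten the difference at ωB97M-V/def2-TZVP lies within 0.7 kcal/mol of that; of the 446 ranked pairs the ranking survives in 436; single reaction energies are shifted at least twice as much, 5.2 kcal/mol against 0.4 kcal/mol in the median; the counts compare one setting with the other and give no verdict on either level. In this pair the difference changes by 0.1 kcal/mol, within the rule's 0.7 kcal/mol; at M06-2X/def2-TZVP as at ωB97M-V/def2-TZVP, the lower reaction energy belongs to the acetoxymethyl member.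

How often such an estimate holds was counted on some computed cases of the class; for further cases it may hold less often.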